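Let us start with what the forecaster had on the board and what it lacked. It had the two drawn molecules, the list of bonds that change, the method and the medium. It had no energy, no length and no bond order from any calculation. To name the players, partner A is `[CH2:4]=[N+:7]([O-:9])C(C)(C)C`, which bears C4, N7 and O9, and partner B is `[CH:6]#[C:3]C`, which bears C3 and C6. In partner A the methylene carbon C4 is double-bonded to N7, N7 carries the tert-butyl group and a formal positive charge, and O9 carries the formal negative charge. In partner B the carbon C3 bears the methyl group and C6 bears a hydrogen. C4-C3 forms and O9-C6 forms, so a ring of five atoms closes in the product `CC1=CON(C(C)(C)C)C1`.

Now the reasoning from the drawings alone. The forecaster reasoned that the linear alkyne must bend on the way up, and it reasoned that this makes the alkyne a poorer partner than an alkene would be. The forecaster thought the methyl group and the tert-butyl group would each add something to the climb. The forecaster argued, mistakenly, that counting from a bound complex would fold some cost of association into the free energy (a barrier counted this way leaves out the cost of forming the complex), and that is how it expected to arrive at its barrier. As to geometry, the forecaster pictured the carbon-carbon contact as the tighter of the two new contacts, and it expected the oxygen-carbon contact to be the longer one. The forecaster judged that both contacts would still be long against the finished bonds and that the alkyne would be bent only somewhat. From this the forecaster concluded that the transition state would be early.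

We turn to the calculation, geometry first. The reacting atoms form a ring of five atoms at the saddle point, and the path has a single stage. The optimised saddle point has C4-C3 at 2.16 Å at the transition state, against C4-C3 at 1.51 Å at the product end of the path. On this carbon-carbon distance, the blind forecast of 2.22 Å for C4-C3 at the transition state came out 0.06 Å too long, which counts as a hit. The other new contact is found as O9-C6 at 2.10 Å, against O9-C6 at 1.35 Å at the product end of the path. The blind forecast of 2.36 Å for O9-C6 at the transition state came out 0.26 Å too long. The guess that the oxygen-carbon contact would be the longer of the two did not hold.

How far along are the bonds at that point? A word on terms: by bond order is meant the Wiberg bond order in the IAO basis, by charge the IAO charge, at B3LYP-D3(BJ)/def2-SVP. In these terms C4-C3 has covered 36% of the way to its product bond order at the transition state, and O9-C6 has covered 30% of the way to its product bond order. Within the two partners we find a bond order of 1.39 for C4-N7, a bond order of 2.47 for C3-C6 and a bond order of 1.23 for N7-O9. For the pair of new bonds, the two forming bonds have made 33% of their change in bond order on average. Concerning the place of the saddle point on the path, the blind forecast that the transition state would be early holds: the saddle point is early.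

That leaves the energies, and we fix the convention before writing any on the board: what follows is free energy (harmonic, 1 atm) at ωB97M-V/def2-TZVP on geometries from B3LYP-D3(BJ)/def2-SVP in the gas phase wherever nothing else is named, with each barrier counted from the complex of the two partners. What does it cost to bring each partner into shape? The calculation asks 12.3 kcal/mol of electronic energy to distort partner A into its transition-state shape at B3LYP-D3(BJ)/def2-SVP in the gas phase. For the alkyne it is 10.9 kcal/mol of electronic energy to distort partner B into its transition-state shape at B3LYP-D3(BJ)/def2-SVP in the gas phase. Against these stands an electronic interaction energy of -12.0 kcal/mol between the two distorted partners at the transition state at B3LYP-D3(BJ)/def2-SVP in the gas phase. The same analysis comes with a barrier of 11.3 kcal/mol in electronic energy above the separated molecules at B3LYP-D3(BJ)/def2-SVP in the gas phase. Between the ends of the path we have a reaction energy of -35.0 kcal/mol in free energy (harmonic, 1 atm) between the minima at the two ends of the path at ωB97M-V/def2-TZVP//B3LYP-D3(BJ)/def2-SVP in the gas phase. The climb itself comes out as a barrier of 25.4 kcal/mol in free energy (harmonic, 1 atm) above the complex of the two partners at ωB97M-V/def2-TZVP//B3LYP-D3(BJ)/def2-SVP in the gas phase. Here the blind forecast of 21.0 kcal/mol for the barrier in free energy (harmonic, 1 atm) above the complex of the two partners at ωB97M-V/def2-TZVP//B3LYP-D3(BJ)/def2-SVP in the gas phase came out 4.4 kcal/mol too low.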